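What could the forecaster see, and what could it not? It could see the structures and the bonds that change, and it could see no number of the calculation. The reader can start from the same drawing: `n1c(c2c([n:9]c1)sc(C)c2CC)N/N=C\c1sccc1.O=C([CH2:4][Cl:6])NC>>c12c(nc[n+:9](c2sc(C)c1CC)[CH2:4]C(=O)NC)N/N=C\c1sccc1.[Cl-:6]`. The change drawn is an SN2 attack on an alkyl halide by the ring nitrogen of a pyridine-type ring. C4 is the methylene carbon of the chloroacetamide, bonded to Cl6 and to the carbonyl carbon of the amide group. In the product N9 carries a formal positive charge, and Cl6 stands alone as chloride. N9-C4 forms and C4-Cl6 breaks, so two neutral reactants give a cation and an anion.

What can be argued from that drawing alone? The forecaster pictured N9 attacking C4 from behind and expelling chloride. The forecaster reasoned that only attraction inside the forming ion pair would offset the cost of separating charge. It expected the lone pair of the hydrazone nitrogen to push density onto N9. The amide carbonyl should activate C4, and the amide hydrogen should stabilise the departing chloride. The second ring nitrogen should withdraw some density in return. The forecaster concluded that these effects should leave a barrier below that of a plain alkyl chloride. It expected C4-Cl6 to be clearly stretched, and it reasoned that the activated carbon should limit that stretch. It expected N9-C4 to be fairly advanced but short of a finished bond.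

Before any of this can be tested, what has to be known about the numbers themselves? Both energies and geometries rest on OrbMol v2 (a neural network potential). For all that comes, the zero is the complex of both partners, with gas-phase free energy (298 K, 1 atm, low modes after Grimme), where nothing else is named.

How high is the step, then? The calculation yields a barrier of 37.6 kcal/mol. The blind guess of 26.0 kcal/mol for the barrier proved 11.6 kcal/mol too low. The path began from one starting conformer.

What has to be known next is the state of the two bonds and of the charge. Two measures serve here besides length, and GFN2-xTB supplied the Wiberg bond orders and the charges. Where does the charge stand? The substrate has given up charge at the transition state, and the chloroacetamide has taken up charge at the transition state.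

How far has the breaking bond stretched? The reactant has C4-Cl6 at 1.79 Å at the path's start. The saddle point shows C4-Cl6 measuring 2.35 Å at the saddle. The forecast of 2.30 Å for C4-Cl6 lay 0.05 Å too short. The same picture has C4-Cl6 with a bond order of 0.47.

And the forming bond? The optimised product has N9-C4 at 1.47 Å at the product end. The saddle point carries N9-C4 with a bond order of 0.39 in the transition state. Its geometry has an N9-C4 separation of 1.95 Å at the transition state. The guess of 2.00 Å for N9-C4 lay 0.05 Å too long. The potential aims to copy ωB97M-V with def2-TZVPD.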